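`C[C@H:3]1[CH2:4][CH:7]=[N:1]1>>C/[CH:3]=[N:1]\[CH:7]=[CH2:4]`

`Fc1ccc([C@@H:3]2[CH2:4][CH:7]=[N:1]2)cc1>>Fc1ccc(/[CH:3]=[N:1]\[CH:7]=[CH2:4])cc1`

Each of the two reactions drawn here, read from left to right, is a four-electron ring opening of a 1-azetine.

A single change separates the two structures: C3 bears a methyl group in the methyl member and a 4-fluorophenyl group in the 4-fluorophenyl member. Each reactant is a four-membered ring of three carbons and one nitrogen, with a carbon-nitrogen double bond inside the ring. Going round the ring as drawn, N1 is joined by a single bond to C3 and by a double bond to C7, C7 is joined to the methylene carbon C4, and C4 closes the ring at C3. C3 also carries one hydrogen and is a stereocentre in both reactants. In both members the C4-C3 bond breaks, and no bond forms between atoms that were apart. As drawn, the N1-C3 bond rises to a double bond, the C7-N1 bond drops to a single bond, and the C4-C7 bond rises to a double bond. The varied group stands directly on C3, an atom that loses its bond to C4. No bond within the methyl group or the 4-fluorophenyl group changes in the drawing. Each product is an open chain running C3, N1, C7, C4, with a double bond at each end and a single bond in the middle. C4 is a terminal methylene carbon there, and C3 keeps its hydrogen and the varied group.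

A barrier means, for both members, the height above the reactant at its lowest located minimum; which barrier is the lower is said only for gaps over 1.0 kcal/mol; the numbers compared are electronic energies at B3LYP-D3(BJ)/def2-SVP; both media are asked on one set of geometries, optimised in the gas phase.

In the gas phase the calculation gives 37.5 kcal/mol for the methyl member and 34.7 kcal/mol for the 4-fluorophenyl member: the 4-fluorophenyl member has the lower one, by 2.8 kcal/mol.

The methyl member's barrier stands at 37.9 kcal/mol and the 4-fluorophenyl member's at 34.8 kcal/mol in a conductor-like polarizable continuum model of acetonitrile; the 4-fluorophenyl member's is the lower by 3.1 kcal/mol.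

The methyl member's barrier moves by +0.4 kcal/mol from the gas phase to the conductor-like model of acetonitrile, the 4-fluorophenyl member's by +0.1 kcal/mol; taken as the 4-fluorophenyl member's barrier less the methyl member's, the gap is -2.8 kcal/mol in the gas phase and -3.1 kcal/mol in the conductor-like model of acetonitrile, a move of 0.3 kcal/mol.

For the 399 pairs counted in this class, which 336 reactions make up, a gap moves by 0.4 kcal/mol in the median where a barrier moves by 0.4 kcal/mol (sizes alone), and by 0.9 kcal/mol or less in eight pairs of ten; of the 266 pairs whose gap is called in the gas phase, the order is kept in the conductor-like model of acetonitrile by 248, turned round by none and too close to call for 18; the count holds this pair too.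

Turning to a further pair of the class, the gap in the gas phase carries over to the conductor-like model of acetonitrile as it is, within 0.9 kcal/mol in eight cases of ten; a barrier by itself moves by 0.4 kcal/mol in the median, no further than a gap (0.4 kcal/mol); none of these numbers says how accurate the continuum model is.

Here the gap moves by 0.3 kcal/mol and so lies within the 0.9 kcal/mol that eight of ten keep; the order of the two holds, with the 4-fluorophenyl member the lower in the gas phase as in the conductor-like model of acetonitrile.

How often such an estimate holds was counted on some computed cases of the class; for further cases it may hold less often.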